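The forecaster could see the drawn structures, the bonds that change, the method and the medium, and no number from the calculation. The reactant is `C[N:5](C)/[C:3](N)=[CH:9]\[C:8](=O)O`, an alkene that carries a dimethylamino group and an amino group on C3 and a carboxylic acid group on C9. The products are `C[N:5](C)[C:8](=O)O` and `[CH:9]#[C:3]N`. Read off the drawings, the step is a fragmentation: N5-C8 forms, C8-C9 breaks, N5-C3 breaks, and the pair C3 and C9, drawn with a double bond in the reactant, appears with a triple bond in the alkyne product. The labelled equation is `C[N:5](C)/[C:3](N)=[CH:9]\[C:8](=O)O>>C[N:5](C)[C:8](=O)O.N[C:3]#[CH:9]`. The reacting atoms N5, C3, C9 and C8 close a ring of four atoms at the transition state.

From this the forecaster reasoned toward four quantities. It reasoned that a four-center array of this kind should carry an intrinsic penalty, since the orbitals were thought to align poorly around so small a ring. The forecaster pictured N5 as a nucleophile and C8 as an electrophilic carbonyl carbon, so that the new contact between them should have a driving force of its own. The forecaster judged the amino-substituted alkyne to be a costly product, and it thought the product side would therefore lie above the reactant in energy. A transition state on such a path was expected to come late, with the breaking bonds expected to be stretched and the forming bond expected to be already close. The forecaster assumed that the barrier would be set by the cost of cutting C8-C9 and of disrupting the conjugated reactant. For N5-C8 the forecaster guessed a distance like that of an advanced amine addition to a carbonyl carbon, and for C8-C9 it expected a distance beyond that of a single bond.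

The geometry of the saddle point comes first. The optimised structure, identified by a single imaginary frequency of 376i cm-1, has an N5-C8 distance of 1.53 Å at the transition state, to be set beside an N5-C8 distance of 1.35 Å at the product end of the path. For this forming bond, the blind forecast of 1.80 Å for N5-C8 at the transition state was 0.27 Å too long. The carbon-carbon bond to the acid group starts from a C8-C9 distance of 1.45 Å at the reactant end of the path, and the calculation locates a C8-C9 distance of 1.66 Å at the transition state. The forecast of 2.00 Å for C8-C9 was 0.34 Å too long. The third bond of the set begins with an N5-C3 distance of 1.37 Å at the reactant end of the path and shows an N5-C3 distance of 2.35 Å at the transition state.

Distances alone leave open how far each bond has come, and bond orders address that question. Throughout, by bond order is meant the Wiberg bond order in the IAO basis, by charge the IAO charge. In these terms N5-C3 has made 86% of its change in bond order at the transition state, while N5-C8 has made 67% of its change in bond order. For the remaining bond, C8-C9 has made 39% of its change in bond order. The bond between C3 and C9 carries a bond order of 2.03 for C3-C9. The motion along the reaction coordinate is divided as follows: of the stretching of the three forming and breaking bonds in the imaginary mode, N5-C3 makes up 65%, and of the stretching of the three forming and breaking bonds in the imaginary mode, C8-C9 makes up 28%. Averaged over the set, the three forming and breaking bonds have made 64% of their change in bond order on average at the transition state. On the position of the saddle point along the path, the blind forecast that the transition state would be late holds: this is a late transition state.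

The energies remain. As a convention, barriers are counted from the minimum at the reactant end of the path; unless something else is named they are given in electronic energy, in the gas phase, at B3LYP-D3(BJ)/def2-SVP. The two ends of the path are separated by a reaction energy in electronic energy between the minima at the two ends of the path at B3LYP-D3(BJ)/def2-SVP in the gas phase that comes to 32.6 kcal/mol. The climb to the four-membered saddle point is a barrier in electronic energy above the minimum at the reactant end of the path at B3LYP-D3(BJ)/def2-SVP in the gas phase that comes to 85.7 kcal/mol. Against that figure, the blind forecast of 52.0 kcal/mol for the barrier in electronic energy above the minimum at the reactant end of the path at B3LYP-D3(BJ)/def2-SVP in the gas phase was 33.7 kcal/mol too low.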